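`c1cncc([C:8]([C:3]2=[C:4]([CH3:9])CCCC2)=[O:5])c1`

You have two bonds to settle in this step, H9-C9 and H9-O5, and the reaction as drawn puts them in front of you: `c1cncc([C:8]([C:3]2=[C:4]([CH3:9])CCCC2)=[O:5])c1>>c1cncc(/[C:8](=[C:3]2\CCCC[C:4]2=[CH2:9])[OH:5])c1`. The step drawn here, read from left to right, is a [1,5] sigmatropic shift of hydrogen from a methyl group, cis to the carbonyl group, to the oxygen of an enone or enal, giving a dienol. What is the reactant? It is a ketone on a six-membered carbocycle. The carbonyl carbon C8 carries O5 as its double-bonded oxygen, with ring carbon C3 on one side and a pyridine ring on the other, joined through its carbon two bonds from the ring nitrogen. C3 stands in a double bond to its ring neighbour C4, and a chain of four methylene groups closes the ring from C4 back to C3. C4 bears the methyl carbon C9, and C9 holds three hydrogens, H9 among them. Which atom gives up the hydrogen? C9 does: H9-C9 breaks, and H9-O5 forms. What happens to the bonds between those two ends? C9-C4 rises to a double bond, C4-C3 drops to a single bond, C3-C8 rises to a double bond, and C8-O5 drops to a single bond. What do you have in the product? You have a hydroxyl group at O5 on C8, which now stands in a double bond to C3, and an exocyclic methylene group at C4, with C9 bearing two hydrogens. Electronic energies in the gas phase, barriers from the reactant at its lowest located minimum; both levels on geometries from B3LYP-D3(BJ)/def2-SVP. This step's barrier is 30.4 kcal/mol at B3LYP-D3(BJ)/def2-SVP and 34.4 kcal/mol at ωB97M-V/def2-TZVP: it moves by +4.0 kcal/mol. Computed alike, 225 steps of its class show a median move of +2.9 kcal/mol; eight of ten of those steps lie between +2.1 kcal/mol and +3.7 kcal/mol: this step lies over the upper end of that span. The class's median added to the barrier at B3LYP-D3(BJ)/def2-SVP estimates the barrier at ωB97M-V/def2-TZVP for a next step computed alike, 0.8 kcal/mol being the allowance: the sum lay that near in eight of ten or more of the steps counted. For this step the sum of 30.4 kcal/mol and the median is 33.3 kcal/mol; the barrier at ωB97M-V/def2-TZVP is 34.4 kcal/mol, 1.1 kcal/mol away, outside the allowance; without the median the distance is 4.0 kcal/mol. This step belongs to the 225 steps counted.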